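What sits at the reacting atoms? In `CO[c:3]1[cH:4][cH:9]o[cH:5]1` the five-membered ring holds one oxygen, and C5 and C9 are the two carbons bonded to it. C5 stands next to C3, which carries the methoxy group, while C9 has C4 as its carbon neighbour. In `C1CC([CH:6]=[O:1])C1` the carbon C6 bears a cyclobutyl group and a hydrogen, and it is double-bonded to O1. Drawn with its labels, the step is `CO[c:3]1[cH:4][cH:9]o[cH:5]1.C1CC([CH:6]=[O:1])C1>>CO[C:3]1=[CH:4][C@@H:9]2O[C@H:5]1[O:1][C@@H:6]2C1CCC1`.

The step drawn here, read from left to right, is a hetero-Diels-Alder reaction of a diene with a heterodienophile.

What has to change? C9-C6 and C5-O1 form, C6-O1 drops to a single bond, and C3-C4 rises to a double bond.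

What would that cost? The forecaster reasoned that the methoxy group would pull the barrier down somewhat. It expected the carbon-oxygen double bond to be a reluctant partner. A further cost was expected from the loss of the ring's aromatic stabilisation at the transition state. The forecaster concluded that these costs should outweigh the help from the methoxy group. For the reaction energy, two new sigma bonds should be traded for one carbon-oxygen pi bond and the aromatic stabilisation of the ring. The forecaster judged that the electronic energy should end on the downhill side.

How high is the barrier, then? Any answer needs a convention first.

The setting, unless another is named: electronic energy, ωB97M-V/def2-TZVP//B3LYP-D3(BJ)/def2-SVP, the gas phase, with a barrier measured from the separated molecules.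

The step has a 24.4 kcal/mol barrier at ωB97M-V/def2-TZVP//B3LYP-D3(BJ)/def2-SVP in the gas phase, in electronic energy, above the separated molecules. The blind forecast of 26.0 kcal/mol for the barrier in electronic energy above the separated molecules at ωB97M-V/def2-TZVP//B3LYP-D3(BJ)/def2-SVP in the gas phase came out 1.6 kcal/mol too high, which counts as a hit.

Does that number belong to the saddle point alone, or also to the method? The structures stay fixed from here on, and only the energy evaluation is exchanged. The barrier in electronic energy above the separated molecules in the gas phase, always with the saddle point and the minima on both sides as optimised at B3LYP-D3(BJ)/def2-SVP, comes to 22.8 kcal/mol at B3LYP-D3(BJ)/def2-SVP, 22.3 kcal/mol at M06-2X/6-31G(d), 26.8 kcal/mol at ωB97X-D/def2-TZVP and 24.4 kcal/mol at ωB97M-V/def2-TZVP.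

How far do two of these values stand from the one at the level that supplied the geometries? Set against B3LYP-D3(BJ)/def2-SVP, M06-2X/6-31G(d)//B3LYP-D3(BJ)/def2-SVP moves the barrier, counted from the separated molecules, by 0.5 kcal/mol: the two values count as about the same; both barriers are in electronic energy in the gas phase. Next, set against B3LYP-D3(BJ)/def2-SVP, ωB97X-D/def2-TZVP//B3LYP-D3(BJ)/def2-SVP raises the barrier, counted from the separated molecules, by 4.0 kcal/mol; both barriers are in electronic energy in the gas phase.

One question about the barrier remains: does a surrounding continuum shift it? Four models can answer, two for each of two solvents. Going from the gas phase to a conductor-like polarizable continuum model of acetonitrile at B3LYP-D3(BJ)/def2-SVP, in electronic energy, moves the barrier, counted from the separated molecules, by 0.4 kcal/mol: the two values count as about the same. With the other model of that solvent, going from the gas phase to the SMD (solvation model based on density) continuum model of acetonitrile at B3LYP-D3(BJ)/def2-SVP, in electronic energy, moves the barrier, counted from the separated molecules, by 0.1 kcal/mol: the two values count as about the same. Turning to the second solvent, going from the gas phase to a conductor-like polarizable continuum model of toluene at B3LYP-D3(BJ)/def2-SVP, in electronic energy, moves the barrier, counted from the separated molecules, by 0.2 kcal/mol: the two values count as about the same. For its other model, going from the gas phase to the SMD (solvation model based on density) continuum model of toluene at B3LYP-D3(BJ)/def2-SVP, in electronic energy, moves the barrier, counted from the separated molecules, by 0.4 kcal/mol: the two values count as about the same.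

The last question is where the step leads. The calculation finds a reaction energy of -4.3 kcal/mol at ωB97M-V/def2-TZVP//B3LYP-D3(BJ)/def2-SVP in the gas phase, in electronic energy, between the separate, relaxed molecules of the two sides. The blind forecast of -6.0 kcal/mol for the reaction energy in electronic energy between the separate, relaxed molecules of the two sides at ωB97M-V/def2-TZVP//B3LYP-D3(BJ)/def2-SVP in the gas phase came out 1.7 kcal/mol too low, which counts as a hit. The path itself has a reaction energy of 6.0 kcal/mol at ωB97M-V/def2-TZVP//B3LYP-D3(BJ)/def2-SVP in the gas phase, in electronic energy, between the minima at the two ends of the path. The same path has a reaction energy of 12.8 kcal/mol at B3LYP-D3(BJ)/def2-SVP in the gas phase, in electronic energy, between the minima at the two ends of the path.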